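Let us put the two structures side by side and read what is drawn. The reactant is `[O:6]=[CH:1][CH2:2][C:3](=[O:7])[NH2:5]`. C1 carries a hydrogen and a double bond to O6. C2 is the methylene between the two carbonyl carbons. C3 carries a double bond to O7 and the amino nitrogen N5. The product is `[O:6]1[C@@H:1]([O+:7]=[C-:3][NH2:5])[CH2:2]1`. Here O6 bridges C1 and C2 in a ring of three atoms, O7 sits on C1 with a formal positive charge, and C3 has a formal negative charge and keeps only O7 and N5 as neighbours.

So the bookkeeping is this. O7-C1 forms, C2-O6 forms, C3-C2 breaks. The reacting atoms form a ring of five atoms at the transition state.

What would one expect from the drawing alone? The forecaster reasoned that O7 would be the nucleophilic site and would reach for the aldehyde carbon at the outset. It reasoned that O6 would need alkoxide character, gained once C1 has become tetrahedral, to push C3 off the methylene. The forecaster pictured the closing of the small ring and the loss of the carbon-carbon bond as a second stage of the same event, so the path should run in two stages through one transition state, with O7-C1 changing before C2-O6. The forecaster argued that the small ring, the separated charges and the loss of a carbon-carbon bond and of amide conjugation should make the product costly. It concluded that the transition state should look like that product and lie late, and that the barrier should stand above what carbonyl chemistry asks for.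

Now we walk the path. Two conventions we write in the corner of the board. On energies, barriers are counted from the minimum at the reactant end of the path; unless something else is named they are given in electronic energy, in the gas phase, at B3LYP-D3(BJ)/def2-SVP. On the bonds, by bond order is meant the Wiberg bond order in the IAO basis, by charge the IAO charge.

We start at the reactant end and look at where the two oxygens stand relative to their new carbon partners, and at the bond from C3 to the methylene: 2% into the stretch of the path in which the bonds change, the electronic energy at B3LYP-D3(BJ)/def2-SVP in the gas phase stands at 35.0 kcal/mol above the minimum at the reactant end of the path; C2-O6 is 2.44 Å long (bond order 0.08), O7-C1 is 2.04 Å long (0.15), C3-C2 is 1.66 Å long (0.95).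

Where along the stretch does the top of the path lie? The calculation places it so that the transition state lies at 68% of the stretch of the path in which the bonds change. On that question, the blind forecast that the transition state would be late holds: judged by how far the bond changes have come, the transition state is late.

How high is the top? The calculation gives a 104.8 kcal/mol barrier in electronic energy above the minimum at the reactant end of the path at B3LYP-D3(BJ)/def2-SVP in the gas phase. On the same geometries the second functional gives a 105.1 kcal/mol barrier in electronic energy above the minimum at the reactant end of the path at ωB97M-V/def2-TZVP//B3LYP-D3(BJ)/def2-SVP in the gas phase. Set against these, the blind forecast of 78.0 kcal/mol for the barrier in electronic energy above the minimum at the reactant end of the path at B3LYP-D3(BJ)/def2-SVP in the gas phase came out 26.8 kcal/mol too low.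

Next, the sequence of the two new bonds to oxygen. We note that O7-C1 reaches half of its change at 50% of the stretch of the path in which the bonds change, and that C2-O6 reaches half of its change at 68% of that stretch. As to what can be called from this, the blind forecast that O7-C1 would change before C2-O6 along the path has the numbers leaning in its favour: they put O7-C1 ahead, though not by enough on every measure for a firm call. On the profile of the path as a whole, the forecast that the path would run in two stages does not hold: the path has a single stage.

Finally we go to the product end and look at the same three distances, now with the three-membered ring and the link from O7 to C1 in view: 97% into the stretch of the path in which the bonds change, the electronic energy at B3LYP-D3(BJ)/def2-SVP in the gas phase stands at 87.3 kcal/mol above the minimum at the reactant end of the path; C2-O6 is 1.61 Å long (bond order 0.85), O7-C1 is 1.44 Å long (0.87), C3-C2 is 2.54 Å long (0.03).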